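In `O[C@H:9]1[C@H:4]2[C@H]3C[C@@H:5]1[N:7]32>>O/[CH:9]=[CH:4]/[C@H]1C[CH:5]=[N:7]1`, a hydroxyl group sits on C9, and the two ring neighbours of that carbon, C4 and C5, are both bonded to the nitrogen N7.

What changes in this step is this: a carbon-carbon bond breaks, a carbon-nitrogen bond breaks, a carbon-carbon single bond becomes a double bond and a carbon-nitrogen single bond becomes a double bond; the class of this step holds steps that start from one molecule, taken from two public data sets and computed anew, that share one pattern of such changes with it. In the steps of one class the same bonds change and the same ones share an atom; the members have at most 9 non-hydrogen atoms.

The reactant is a saturated tricyclic amine with seven non-hydrogen atoms. N7 carries no hydrogen: its three bonds run to C4, to C5 and to an unlabelled methine carbon. C4, N7 and that methine carbon close a three-membered ring. C9, C4, N7 and C5 close a four-membered ring, and N7, C5, a methylene carbon and the methine carbon close a second four-membered ring. C9, C4 and C5 each bear one hydrogen.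

C9-C5 breaks and C4-N7 breaks. In the same step, C9-C4 rises to a double bond and C5-N7 rises to a double bond. At the saddle point, the reacting atoms C9, C4, N7 and C5 form a ring of four atoms.

The product holds two new units. One is an enol: C9 bears the hydroxyl group and one hydrogen, C4 bears one hydrogen and the methine carbon, and the hydroxyl group and the methine carbon stand trans across the new double bond. The other is an imine inside a four-membered ring, where C5 bears one hydrogen and the methylene carbon, and N7 keeps its bond to the methine carbon.

The two barriers are taken from the minimum at the reactant end of the path; one level serves throughout, B3LYP-D3(BJ)/def2-SVP in the gas phase, for geometries and harmonic frequencies too; in this class one molecule passes through the saddle point. Zero-point energy is what a molecule's vibrations keep at absolute zero; a barrier takes in its change from starting point to saddle point. For this step the calculation gives 44.7 kcal/mol in electronic energy and 42.6 kcal/mol with zero-point energy: its correction is -2.1 kcal/mol. Among 77 steps of this class the correction runs from -3.9 kcal/mol to -1.9 kcal/mol in four cases of five, with -3.1 kcal/mol as its median; the step told here lies inside that range. With 3.1 kcal/mol taken off, the electronic barrier met the barrier with zero-point energy within 1.2 kcal/mol in at least four of five counted steps; the same serves for a further step of the class. The rule's answer for this step is 41.6 kcal/mol, the calculated barrier 42.6 kcal/mol; they part by 1.0 kcal/mol: inside the margin.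

How often such an estimate holds was counted on some computed cases of the class; for further cases it may hold less often.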